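Start with the drawing: `Br[C:8]([CH:7]=[CH2:3])=[CH2:1].CC/[CH:4]=[N:9]/C>>CC[C@H:4]1[CH2:3][CH:7]=[C:8](Br)[CH2:1][N:9]1C`. The diene has a bromine on C8, and the imine has an ethyl group on C4 and a methyl group on N9. The second member, `[CH2:3]=[CH:7][C:8](=[CH2:1])C(F)(F)F`, has a trifluoromethyl group on C8 in place of the bromine and meets the same imine. Two bonds form, C3-C4 at one end of the diene and C1-N9 at the other, and the product is a ring of six atoms. C8 gains no new bond itself. The changed group sits next to a reacting atom, C1. Around that group, C8-C1 drops to a single bond and C7-C8 rises to a double bond; further off, C3-C7 and the imine's C4-N9 drop to single bonds.

What would the swap at C8 do? The forecaster reasoned that the donor strength of the diene toward the imine would govern the reaction. It thought both groups would pull electron density out of the diene. It expected bromine to withdraw by induction and to feed some lone-pair density back into the diene. The trifluoromethyl group was thought to withdraw more strongly with no such back-donation. That would make the diene a worse donor and should raise the barrier for the trifluoromethyl case. The forecaster also thought that the three fluorines would add a further penalty near C1. The forecaster concluded that the bromo diene would have the lower barrier and guessed a figure for the gap.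

Unless the sentence names something else, read every energy as electronic energy at ωB97M-V/def2-TZVP on geometries from B3LYP-D3(BJ)/def2-SVP in the gas phase and every barrier as measured from the separated molecules. The blind forecast that the bromo member would have the lower barrier does not hold: the barrier in electronic energy above the separated molecules at ωB97M-V/def2-TZVP//B3LYP-D3(BJ)/def2-SVP in the gas phase for the bromo member, 23.5 kcal/mol, is higher than that for the trifluoromethyl member, 18.8 kcal/mol. As for the size of the effect, the blind forecast of 2.0 kcal/mol for the gap by which the bromo member would lie below the other, both barriers taken in electronic energy above the separated molecules at ωB97M-V/def2-TZVP//B3LYP-D3(BJ)/def2-SVP in the gas phase, came out 6.7 kcal/mol too large. In the calculation, the barrier in electronic energy above the separated molecules at ωB97M-V/def2-TZVP//B3LYP-D3(BJ)/def2-SVP in the gas phase of the trifluoromethyl member lies 4.7 kcal/mol below that of the bromo member.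

Now the two transition states, both exo. Bond orders are Wiberg bond orders in the IAO basis, at B3LYP-D3(BJ)/def2-SVP. C1 is the reacting carbon bonded to C8. The bond to look at here is C1-N9, in each member in turn: at the transition state of the bromo member, C1-N9 is further along than C3-C4, and C1-N9 is further along than C3-C4 at the transition state of the trifluoromethyl member. Setting the pair side by side, the two members are about the same in the mean share of their change in bond order that the two forming bonds have made and the share of its change in bond order that C1-N9 has made, all at the transition state.

At the other end of the diene, C3 meets C4. Turning to that bond, the share of its change in bond order that C3-C4 has made at the transition state of the bromo member, 23%, is larger than that at the transition state of the trifluoromethyl member, 16%. For the evenness of the two new bonds, the synchronicity at the transition state of the bromo member, 0.63, is larger than that at the transition state of the trifluoromethyl member, 0.47. As for the position on the path, the transition state is early in both members.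

At the end of the step, with the ring closed, the reaction energy in electronic energy between the separate, relaxed molecules of the two sides at ωB97M-V/def2-TZVP//B3LYP-D3(BJ)/def2-SVP in the gas phase for the trifluoromethyl member, -35.7 kcal/mol, is lower than that for the bromo member, -34.1 kcal/mol. Finally, the barrier in electronic energy above the separated molecules at B3LYP-D3(BJ)/def2-SVP in the gas phase for the bromo member, 17.6 kcal/mol, is higher than that for the trifluoromethyl member, 13.0 kcal/mol.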